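Look at a ring of five atoms, and take them from one member as drawn: `Clc1cccc([S@@:5](=[O:2])[S:3][CH:1]2CCCC2)c1>>Clc1cccc([S:5][OH:2])c1.C1CC[C:1](=[S:3])C1`. Walk round it with me. C1 carries H1, C1 is bonded to S3, S3 is bonded to S5, S5 is bonded to O2, and the gap between O2 and H1 is what closes the ring of five. What changes inside it? H1-O2 forms. H1-C1 breaks, and S3-S5 breaks. C1-S3 rises to a double bond, and S5-O2 drops to a single bond.

Keep your finger on O2: it starts doubly bonded to S5 and ends holding H1 while still bonded to S5. Now put it on S3: it starts between C1 and S5 and ends on C1 alone. You will notice that the left side of the arrow holds one molecule and the right side holds two: `[OH:2][S:5]c1cccc(Cl)c1`, with H1 on O2, and `[S:3]=[C:1]1CCCC1`, with S3 doubly bonded to C1. H1 travels within a single molecule, and no second reactant appears in the drawing.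

All five members share these reacting atoms and the carbon ring that holds C1. What differs? Only the group on S5. Each time it is a halogen-bearing benzene ring, joined to S5 through one ring carbon. S5 belongs to the reacting atoms, and that ring carbon does not. The halogens touch no reacting atom.

Sort the members by where the halogen stands. In the 2-fluorophenyl member, `[O:2]=[S@@:5]([S:3][CH:1]1CCCC1)c1ccccc1F`, and the 2-chlorophenyl member, `[O:2]=[S@@:5]([S:3][CH:1]1CCCC1)c1ccccc1Cl`, one halogen sits on a ring carbon next to the one bonded to S5. In the 3-chlorophenyl member, `O=[S@@](SC1CCCC1)c1cccc(Cl)c1`, the chlorine sits two carbons round from that carbon. In the 4-bromophenyl member, `O=[S@](SC1CCCC1)c1ccc(Br)cc1`, the bromine sits straight across from it. The pentafluorophenyl member, `O=[S@](SC1CCCC1)c1c(F)c(F)c(F)c(F)c1F`, has fluorine on all five remaining ring carbons.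

That leaves two open questions for you. How high is the climb for each member? And which other quantity changes along with it?

A word on the energies first: unless something else is named, barriers are counted from the reactant at its lowest located minimum and given in electronic energy, in the gas phase, at ωB97M-V/def2-TZVP//B3LYP-D3(BJ)/def2-SVP. Begin with two members from different groups: the barrier in electronic energy above the reactant at its lowest located minimum at ωB97M-V/def2-TZVP//B3LYP-D3(BJ)/def2-SVP in the gas phase for the 3-chlorophenyl member, 29.4 kcal/mol, is higher than that for the pentafluorophenyl member, 27.0 kcal/mol. Now take another such pair: the barrier in electronic energy above the reactant at its lowest located minimum at ωB97M-V/def2-TZVP//B3LYP-D3(BJ)/def2-SVP in the gas phase for the 4-bromophenyl member, 29.3 kcal/mol, is higher than that for the 2-chlorophenyl member, 27.9 kcal/mol. The one member still open carries a barrier for the 2-fluorophenyl member of 28.3 kcal/mol in electronic energy above the reactant at its lowest located minimum at ωB97M-V/def2-TZVP//B3LYP-D3(BJ)/def2-SVP in the gas phase. Across all five, the calculation finds a range of 2.4 kcal/mol between the lowest and the highest value of the barrier in electronic energy above the reactant at its lowest located minimum at ωB97M-V/def2-TZVP//B3LYP-D3(BJ)/def2-SVP in the gas phase in the series.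

What does the saddle point look like? One more convention before we go there: bond orders are Wiberg bond orders in the IAO basis, at B3LYP-D3(BJ)/def2-SVP. How far have the bonds come? The transition state is central in all five members. Take the two members we began with, and you see that the three forming and breaking bonds have made 52% of their change in bond order on average at the transition state of the 3-chlorophenyl member. Beside it, the three forming and breaking bonds have made 50% of their change in bond order on average at the transition state of the pentafluorophenyl member. Look closer at the second of these: at the transition state of the pentafluorophenyl member, H1-O2, H1-C1 and S3-S5 are about equally far along. In the ring of five, the optimised structure has 1.27 Å for H1-O2 and 1.33 Å for H1-C1 and 2.62 Å for S3-S5 at the transition state of the pentafluorophenyl member. How evenly do the bonds change? The calculation gives a synchronicity of 0.98 at the transition state of the pentafluorophenyl member.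

Now look at the other side of the arrow, with the two products apart. Start with the group that has five fluorines, which carries a reaction energy of 9.3 kcal/mol in electronic energy between the separate, relaxed molecules of the two sides at ωB97M-V/def2-TZVP//B3LYP-D3(BJ)/def2-SVP in the gas phase for the pentafluorophenyl member. The two groups with a halogen next to the carbon on S5 come with a reaction energy of 13.9 kcal/mol in electronic energy between the separate, relaxed molecules of the two sides at ωB97M-V/def2-TZVP//B3LYP-D3(BJ)/def2-SVP in the gas phase for the 2-chlorophenyl member and a reaction energy of 14.1 kcal/mol in electronic energy between the separate, relaxed molecules of the two sides at ωB97M-V/def2-TZVP//B3LYP-D3(BJ)/def2-SVP in the gas phase for the 2-fluorophenyl member. The remaining two stand at a reaction energy of 14.9 kcal/mol in electronic energy between the separate, relaxed molecules of the two sides at ωB97M-V/def2-TZVP//B3LYP-D3(BJ)/def2-SVP in the gas phase for the 3-chlorophenyl member and a reaction energy of 15.2 kcal/mol in electronic energy between the separate, relaxed molecules of the two sides at ωB97M-V/def2-TZVP//B3LYP-D3(BJ)/def2-SVP in the gas phase for the 4-bromophenyl member.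

Does the reaction energy go along with the barrier here?

Among the five members, in every pair that differs in both, the lower barrier in electronic energy above the reactant at its lowest located minimum at ωB97M-V/def2-TZVP//B3LYP-D3(BJ)/def2-SVP in the gas phase goes with the lower reaction energy between the separate, relaxed molecules of the two sides; in two further pairs the barrier differs though the reaction energy does not.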